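A: At the transition state the reacting atoms form a ring of six, a boat, and the reaction that runs through it is `CCC/[CH:2]=[CH:9]/[CH2:8][O:7][C:5](C)=[CH2:6]>>CCC[C@@H:2]([CH2:6][C:5](C)=[O:7])[CH:9]=[CH2:8]`.

B: Which atoms are they, read along the chain of the reactant?

A: Start at C2, the alkene carbon that bears the propyl chain. Its double-bond partner is C9, then comes the methylene carbon C8, then the ether oxygen O7, then C5 with its methyl group, and at the far end the terminal methylene carbon C6.

B: So the reactant is an open chain, with a carbon-carbon double bond at each end of that stretch and the oxygen between them?

A: Yes. C2 and C6 are the two ends of the stretch, and they share no bond as drawn in the reactant. In the product they do: C6-C2 forms.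

B: What gives way on the oxygen side?

A: O7-C8 breaks. The oxygen stays on C5, where C5-O7 rises to a double bond and C6-C5 drops to a single bond, so C5 ends up as the carbonyl carbon of a ketone, still carrying its methyl group.

B: And on the other side?

A: C9-C2 drops to a single bond and C8-C9 rises to a double bond, so a terminal vinyl group stands on C2.

B: One bond forms, one breaks, and the other four change order, all in the same step. What does C2 carry in the product?

A: It carries four different groups: a hydrogen, the propyl chain, the vinyl group and the methylene C6 that leads to the ketone. The product is drawn with one defined configuration there.

B: No structure was relaxed in a solvent: each number there rests on single points at the gas-phase geometries and is set against the gas phase; energies are electronic, at B3LYP-D3(BJ)/def2-SVP, the barrier counted from the minimum at the reactant end of the path; 0.5 kcal/mol or less counts as about the same.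

A: The calculation gives a barrier of 29.1 kcal/mol in the gas phase.

B: With the conductor-like model, acetonitrile lowers the barrier by 1.6 kcal/mol; toluene lowers it by 0.8 kcal/mol.

A: With SMD, acetonitrile lowers the barrier by 0.9 kcal/mol; toluene lowers it by 0.4 kcal/mol: the second counts as about the same as in the gas phase.

B: For acetonitrile SMD leaves the barrier 0.7 kcal/mol above the conductor-like model's, the larger of the two gaps between the models.

A: By charge is meant the IAO charge.

B: As drawn, the labelled atoms are the alkene carbons C2 and C9, the methylene carbon C8, the oxygen O7, the methyl-bearing carbon C5 and the methylene carbon C6; at them C6-C2 forms, O7-C8 breaks, C5-O7 and C8-C9 each rise to a double bond, and C6-C5 and C9-C2 each drop to a single bond.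

A: At the transition state the labelled atoms bear 0.17 e more charge, signs aside, than at the reactant end of the path.

B: In every 100 steps computed alike whose labelled atoms bear over 0.10 e more charge, signs aside, at the transition state, acetonitrile in the conductor-like model lowers the barrier in 73, raises it in 7 and leaves it about the same in 20: this step belongs to the 73 with the lower barrier; in SMD acetonitrile lowers this step's barrier.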